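Which bonds have to change in `CS[C:9](=[S:2])[O:6][CH2:3]/[CH:8]=[CH:1]/c1cccc(F)c1>>CS[C:9]([S:2][C@H:1](c1cccc(F)c1)[CH:8]=[CH2:3])=[O:6]`? S2-C1 has to form and O6-C3 has to break. As drawn, from left to right, this step is a [3,3] rearrangement of an O-allylic thiono compound to the S-allylic thiolo compound, drawn as one step. What else has to change for the drawn product to exist? C9-O6 rises to a double bond, S2-C9 drops to a single bond, C3-C8 rises to a double bond, and C8-C1 drops to a single bond. C1 carries the fluorophenyl ring on both sides of the arrow.

What is the structure in between, and where was it found? The saddle point and the minima on both sides were optimised at B3LYP-D3(BJ)/def2-SVP. At the saddle point the reacting atoms form a ring of six atoms, and its shape is a boat. Every other level named below is a single-point energy on those structures. So two things remain open. How high is the barrier, and how far does that number differ from level to level?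

A barrier needs a named reference. Unless something else is named, barriers are counted from the reactant at its lowest located minimum and given in electronic energy, in the gas phase, at B3LYP-D3(BJ)/def2-SVP.

Start with the shifts. What does a change of basis set alone do, with the functional kept? Going from B3LYP-D3(BJ)/def2-SVP to B3LYP-D3(BJ)/def2-TZVP//B3LYP-D3(BJ)/def2-SVP, in electronic energy in the gas phase, lowers the barrier, counted from the reactant at its lowest located minimum, by 1.7 kcal/mol. And a change of functional, with that same basis set? Going from B3LYP-D3(BJ)/def2-SVP to PBE0-D3(BJ)/def2-TZVP//B3LYP-D3(BJ)/def2-SVP, in electronic energy in the gas phase, raises the barrier, counted from the reactant at its lowest located minimum, by 3.1 kcal/mol. What of a level with another functional and another basis set? Going from B3LYP-D3(BJ)/def2-SVP to ωB97X-D/6-311+G(d,p)//B3LYP-D3(BJ)/def2-SVP, in electronic energy in the gas phase, raises the barrier, counted from the reactant at its lowest located minimum, by 4.5 kcal/mol.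

Now the barriers themselves, level by level. The geometry's own level gives a 23.8 kcal/mol barrier in electronic energy above the reactant at its lowest located minimum at B3LYP-D3(BJ)/def2-SVP in the gas phase. The first single point gives a 22.1 kcal/mol barrier in electronic energy above the reactant at its lowest located minimum at B3LYP-D3(BJ)/def2-TZVP//B3LYP-D3(BJ)/def2-SVP in the gas phase. The second gives a 26.9 kcal/mol barrier in electronic energy above the reactant at its lowest located minimum at PBE0-D3(BJ)/def2-TZVP//B3LYP-D3(BJ)/def2-SVP in the gas phase. The third gives a 28.3 kcal/mol barrier in electronic energy above the reactant at its lowest located minimum at ωB97X-D/6-311+G(d,p)//B3LYP-D3(BJ)/def2-SVP in the gas phase.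

One question is left: what separates the two ends of the step? The calculation arrives at a -7.3 kcal/mol reaction energy in electronic energy between the reactant and the product, each at its lowest located minimum at B3LYP-D3(BJ)/def2-SVP in the gas phase. The first single point brings a -9.2 kcal/mol reaction energy in electronic energy between the reactant and the product, each at its lowest located minimum at B3LYP-D3(BJ)/def2-TZVP//B3LYP-D3(BJ)/def2-SVP in the gas phase. The second brings a -9.1 kcal/mol reaction energy in electronic energy between the reactant and the product, each at its lowest located minimum at PBE0-D3(BJ)/def2-TZVP//B3LYP-D3(BJ)/def2-SVP in the gas phase. The third brings a -10.0 kcal/mol reaction energy in electronic energy between the reactant and the product, each at its lowest located minimum at ωB97X-D/6-311+G(d,p)//B3LYP-D3(BJ)/def2-SVP in the gas phase.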